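In `Cl[C:5]#[N+:6][N-:9]c1ccccc1.N#CC[N:2]=[CH2:8]>>N#CC[N:2]1[C:5](Cl)=[N:6][N:9](c2ccccc2)[CH2:8]1`, the bonds to be made are C5-N2 and N9-C8. No bond breaks outright as drawn: C5-N6 drops to a double bond, N2-C8 drops to a single bond, and the five atoms N2, C5, N6, N9 and C8 close into a ring. The second member starts from `[CH:5]#[N+:6][N-:9]c1ccccc1` and meets the same partner, `[CH2:8]=[N:2]CC#N`. The one change is the group on C5: chlorine in the chloro member, hydrogen in the hydrogen member. C5 takes on the new bond to N2, and the exchanged group therefore sits directly on a reacting atom.

What does this exchange do to the barrier? Does the transition state differ at C5-N2, the new bond at the exchanged atom, or also at N9-C8, where N9 stands two bonds from C5? And where does each step end?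

For the energies that follow, the level is ωB97M-V/def2-TZVP//B3LYP-D3(BJ)/def2-SVP in the gas phase and the energies are given in electronic energy, unless something else is named; a barrier is counted from the separated molecules. On the barrier itself, going from the hydrogen member to the chloro member lowers the barrier in electronic energy above the separated molecules at ωB97M-V/def2-TZVP//B3LYP-D3(BJ)/def2-SVP in the gas phase by 2.7 kcal/mol, from 5.3 kcal/mol to 2.6 kcal/mol.

Now the transition states, one bond at a time. The exchanged group stands on C5. The next bond to ask about is C5-N2. In the optimised structures, C5-N2 at the transition state of the chloro member, 2.20 Å, is longer than that bond at the transition state of the hydrogen member, 2.15 Å. At N9-C8, the other new bond, each member has its own pair of distances: C5-N2 at the transition state of the chloro member, 2.20 Å, is shorter than N9-C8, 2.43 Å, and C5-N2 at the transition state of the hydrogen member, 2.15 Å, is shorter than N9-C8, 2.42 Å.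

How far has each new bond come? For this question, the bond orders are of Wiberg's kind, in the IAO basis, at B3LYP-D3(BJ)/def2-SVP. Across the pair, the two members are about the same in the N9-C8 distance, the share of its change in bond order that C5-N2 has made and the share of its change in bond order that N9-C8 has made, all at the transition state. Where on the path do the two saddle points stand? The transition state is early in both members.

The end of the step remains. In the ring products `N#CC[N:2]1[CH2:8][N:9](c2ccccc2)[N:6]=[C:5]1Cl` and `N#CC[N:2]1[CH:5]=[N:6][N:9](c2ccccc2)[CH2:8]1`, C5 still carries the exchanged group. The reaction energy in electronic energy between the separate, relaxed molecules of the two sides at ωB97M-V/def2-TZVP//B3LYP-D3(BJ)/def2-SVP in the gas phase for the hydrogen member, -62.6 kcal/mol, is higher than that for the chloro member, -68.8 kcal/mol. One further comparison of barriers stands here for the reader to set beside the first: the barrier in electronic energy above the separated molecules at B3LYP-D3(BJ)/def2-SVP in the gas phase for the hydrogen member, 1.2 kcal/mol, is higher than that for the chloro member, -1.9 kcal/mol.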